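`Fc1cc(F)cc([C:6]2=[CH:1][CH:8]=[CH:5][CH2:4][S:3]2)c1>>Fc1cc(F)cc([C:6](/[CH:1]=[CH:8]\[CH:5]=[CH2:4])=[S:3])c1`

`COC(=O)[C:6]1=[CH:1][CH:8]=[CH:5][CH2:4][S:3]1>>COC(=O)[C:6](/[CH:1]=[CH:8]\[CH:5]=[CH2:4])=[S:3]`

One class holds both reactions shown: taken from left to right as drawn, either one is a six-electron ring opening of a 2H-thiopyran, in which the bond from sulfur to the saturated ring carbon breaks, to an open-chain thiocarbonyl compound with a cis middle double bond.

One group separates the two reactions: the 3,5-difluorophenyl member has the fluorinated benzene ring on C6, and the methoxycarbonyl member has the ester group on that atom. In the 3,5-difluorophenyl member a ring carbon of the group is bonded to C6; in the methoxycarbonyl member it is the carbonyl carbon of the ester. On the left-hand side of each reaction stands a six-membered ring of S3, C4, C5, C8, C1 and C6, with C4 as its methylene carbon and with double bonds at C6-C1 and C8-C5. On the right-hand side stands an open chain, with a thiocarbonyl at C6 and a terminal methylene at C4. The S3-C4 bond breaks, and the ring is gone. S3-C6 rises to a double bond, as do C4-C5 and C8-C1. C1-C6 drops to a single bond, and so does C5-C8. In both members the group sits directly on C6, an atom whose bonds change: on the left-hand side C6 is a ring carbon, and on the right-hand side it is the thiocarbonyl carbon. C6 is bonded to S3, one end of the bond that breaks.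

Reaction energies are ranked with their signs, the more negative being the lower, and not ranked at 1.0 kcal/mol or less apart; for both members the reaction energy is taken between the reactant and the product, each at its lowest located minimum, right-hand side less left-hand side; what is compared throughout is the electronic reaction energy at B3LYP-D3(BJ)/def2-SVP; the structures of reactants and products were optimised once, in the gas phase, and both media use them.

In the gas phase the 3,5-difluorophenyl member shows a reaction energy of 16.1 kcal/mol, the methoxycarbonyl member one of 19.2 kcal/mol: a difference of 3.1 kcal/mol, and the 3,5-difluorophenyl member lies lower.

The reaction energies in a conductor-like polarizable continuum model of toluene are 15.9 kcal/mol (the 3,5-difluorophenyl member) and 19.3 kcal/mol (the methoxycarbonyl member); the two differ by 3.4 kcal/mol, with the 3,5-difluorophenyl member the lower.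

Subtracting the 3,5-difluorophenyl member's reaction energy from the methoxycarbonyl member's gives the energy of a formal exchange: the methoxycarbonyl member's reaction forwards, the 3,5-difluorophenyl member's backwards.

The shifts from the gas phase to the conductor-like model of toluene are -0.2 kcal/mol (the 3,5-difluorophenyl member) and +0.1 kcal/mol (the methoxycarbonyl member); with its sign, the difference is +3.1 kcal/mol before and +3.4 kcal/mol after the change, 0.3 kcal/mol apart.

For this class the count runs over 222 pairs, which draw on 205 reactions: this change of medium shifts a reaction energy by 0.7 kcal/mol and the difference within a pair by 0.3 kcal/mol, median sizes; in eight pairs out of ten the difference changes by at most 0.6 kcal/mol; for the 181 pairs that can be ranked in the gas phase, the ranking in the conductor-like model of toluene is the same in 177, reversed in none and too close to call in 4; this pair was itself counted.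

For one more pair from the class, the difference in the gas phase serves as the estimate in the conductor-like model of toluene, to within 0.6 kcal/mol eight times out of ten; the lower member stays the lower in 177 of 181 pairs that can be ranked; one reaction energy alone shifts by 0.7 kcal/mol in the median, at least double the 0.3 kcal/mol of a difference; what is measured is the change of medium, not the error of the continuum model.

In this pair the difference changes by 0.3 kcal/mol, within the rule's 0.6 kcal/mol; and the 3,5-difluorophenyl member keeps the lower reaction energy from the gas phase to the conductor-like model of toluene.

How often such an estimate holds was counted on some computed cases of the class; for further cases it may hold less often.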